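The question is which bonds change in the step `C[S@:5](=[N:9]S(=O)(=O)c1ccco1)[C:7](C)(C)[CH3:6]>>C[S:5][NH:9]S(=O)(=O)c1ccco1.C[C:7](C)=[CH2:6]`, where its transition state lies and how high its barrier stands.

S5 bears a methyl group, the tert-butyl carbon C7 and a double bond to N9. N9 bears a sulfonyl group, and that sulfonyl group bears a furan ring. C6 is a methyl carbon on C7, and H6 is one of its hydrogens. The step drawn here, read from left to right, is a syn elimination of a sulfilimine over five centres, the nitrogen taking the beta hydrogen, giving an alkene and a sulfenamide. On the right of the arrow, the former H6 stands on N9 and C6 is double-bonded to C7, while S5 keeps its methyl group and its bond to N9. So H6-N9 forms, H6-C6 breaks, C7-S5 breaks, S5-N9 drops to a single bond and C6-C7 rises to a double bond.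

From these structures the forecaster reasoned that N9 would reach back to take H6 from C6. The tert-butyl group should favour this path by offering equivalent hydrogens and a substituted alkene. The sulfonyl group should make N9 a weaker base and raise the cost of taking H6, but it should also stabilize negative character on N9. The forecaster concluded that the barrier should lie below that of a comparable sulfoxide elimination. The forecaster reasoned that H6-C6 would change before C7-S5 because the motion of H6 would build the alkene. C7-S5 should break only as the pi bond matured. The transition state should sit near the middle of the path, with H6 roughly shared between N9 and C6. The forecaster expected a single saddle and one concerted stage.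

Now the path itself. Here the level is B3LYP-D3(BJ)/def2-SVP in the gas phase, energies are told in electronic energy and a barrier is measured from the minimum at the reactant end of the path, save where something else is named. The bond orders are of Wiberg's kind, in the IAO basis.

The atoms to watch are H6, C6 and C7: at 1% of the stretch of the path in which the bonds change, the electronic energy at B3LYP-D3(BJ)/def2-SVP in the gas phase is 10.0 kcal/mol above the minimum at the reactant end of the path, with H6-N9 at 2.02 Å (bond order 0.04), H6-C6 at 1.10 Å (0.90), C7-S5 at 1.97 Å (0.80). Then turn to C7 and S5: at 48% of that stretch the energy is 17.3 kcal/mol, with H6-N9 at 1.74 Å (bond order 0.13), H6-C6 at 1.14 Å (0.79), C7-S5 at 2.35 Å (0.56). The point at 48% of that stretch is not the path's end: its energy stands 28.6 kcal/mol above the minimum at the product end of the path. The step has a reaction energy of -11.3 kcal/mol between the minima at the two ends of the path, in electronic energy at B3LYP-D3(BJ)/def2-SVP in the gas phase.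

Where does the transition state lie? 69% of the stretch of the path in which the bonds change lies before the transition state. The blind forecast that the transition state would be central holds: at the transition state the three forming and breaking bonds stand, on average, at 44% of their change in bond order; under 40% counts as early and over 60% as late, so it is central; the per cent of the stretch measures something else, the place on the way.

Do the bonds to H6 change together or one after the other? Along the path H6-C6 and H6-N9 change together. The sequence of the bonds at C6 and S5: the blind forecast that H6-C6 would change before C7-S5 along the path has the numbers leaning against it: the bond orders above put C7-S5 ahead, though it does not lead by enough on every measure for a firm call. As for the shape of the path, the forecast that the path would run in one stage holds: along the path the bonds change in one stage.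

How high is the barrier? The calculation gives a barrier of 32.6 kcal/mol above the minimum at the reactant end of the path, in electronic energy at ωB97M-V/def2-TZVP//B3LYP-D3(BJ)/def2-SVP in the gas phase. Beside it stands a barrier of 19.5 kcal/mol above the minimum at the reactant end of the path, in electronic energy at B3LYP-D3(BJ)/def2-SVP in the gas phase. The blind forecast of 26.0 kcal/mol for the barrier in electronic energy above the minimum at the reactant end of the path at B3LYP-D3(BJ)/def2-SVP in the gas phase turned out 6.5 kcal/mol too high. The def2-SVP basis is too small for the bonds of oxidised sulfur. B3LYP-D3(BJ)/def2-SVP puts this step's reaction energy too low: on the same geometries ωB97M-V/def2-TZVP gives -1.8 kcal/mol.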